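What barrier and what reaction energy does the calculation give for the step `COC[C:3]1=[C:1](Cl)[C:2](=[O:8])[C:4](=[O:9])[O:10]1>>COC[C:3]([C:1](Cl)=[C:2]=[O:8])=[O:10].[C-:4]#[O+:9]`, and how far do these numbers differ from one level of theory to another?

Two bonds have to break, O10-C4 and C4-C2, and the drawing shows no new bond forming between atoms that were apart. The reactant holds a five-membered ring of one oxygen and four carbons, with chlorine on C1, the methoxymethyl group on C3 and carbonyl groups on C2 and C4. Breaking both bonds takes C4 out of the ring with its oxygen O9, and the pair leaves as carbon monoxide. What remains is an open chain. In it, O10-C3 rises to a double bond, C1-C3 drops to a single bond and C2-C1 rises to a double bond, and C1, C2 and O8 make up the ketene unit; in the carbon monoxide, C4-O9 rises to a triple bond. The step drawn here, read from left to right, is a loss of carbon monoxide from a furan-2,3-dione to an alpha-oxoketene.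

The saddle point of this step and the minima on both sides were optimised at B3LYP-D3(BJ)/def2-SVP, and those structures stay in place for each level below. How high does the saddle point stand above the ring? What does the step cost from end to end? How far do these two numbers differ at the other levels?

Unless something else is named, an energy here is an electronic energy at B3LYP-D3(BJ)/def2-SVP in the gas phase, and a barrier is counted from the reactant at its lowest located minimum. For the loss of carbon monoxide from the ring, the calculation finds a 28.7 kcal/mol barrier in electronic energy above the reactant at its lowest located minimum at B3LYP-D3(BJ)/def2-SVP in the gas phase. The step as a whole carries a reaction energy of 19.5 kcal/mol in electronic energy between the separate, relaxed molecules of the two sides at B3LYP-D3(BJ)/def2-SVP in the gas phase.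

The next level changes the basis set alone, as a single point on the structures above. Here the ring faces a 25.9 kcal/mol barrier in electronic energy above the reactant at its lowest located minimum at B3LYP-D3(BJ)/def2-TZVP//B3LYP-D3(BJ)/def2-SVP in the gas phase. The step as a whole now carries a reaction energy of 13.4 kcal/mol in electronic energy between the separate, relaxed molecules of the two sides at B3LYP-D3(BJ)/def2-TZVP//B3LYP-D3(BJ)/def2-SVP in the gas phase. Going from B3LYP-D3(BJ)/def2-SVP to B3LYP-D3(BJ)/def2-TZVP//B3LYP-D3(BJ)/def2-SVP, in electronic energy in the gas phase, lowers the barrier, counted from the reactant at its lowest located minimum, by 2.7 kcal/mol.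

One level remains, and it changes both the method and the basis set, again as a single point. With it the ring faces a 31.2 kcal/mol barrier in electronic energy above the reactant at its lowest located minimum at M06-2X/6-31G(d)//B3LYP-D3(BJ)/def2-SVP in the gas phase. For the step as a whole there is a reaction energy of 19.2 kcal/mol in electronic energy between the separate, relaxed molecules of the two sides at M06-2X/6-31G(d)//B3LYP-D3(BJ)/def2-SVP in the gas phase. Going from B3LYP-D3(BJ)/def2-SVP to M06-2X/6-31G(d)//B3LYP-D3(BJ)/def2-SVP, in electronic energy in the gas phase, raises the barrier, counted from the reactant at its lowest located minimum, by 2.6 kcal/mol.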